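Start with what sits where. In `CC(C)(C)[N:8]=[N+:2]=[N-:1]` the nitrogen N8 carries a tert-butyl group, N2 stands in the middle of the chain and N1 is its free end. In `[CH2:7]=[C:3](C)OC` the carbon C3 carries a methoxy group and a methyl group, and C7 is a bare methylene end. The step as drawn is `CC(C)(C)[N:8]=[N+:2]=[N-:1].CO[C:3](C)=[CH2:7]>>CO[C@@:3]1(C)[N:8](C(C)(C)C)[N:2]=[N:1][CH2:7]1`.

As drawn, from left to right, this step is a 1,3-dipolar cycloaddition of an azide to an alkene.

N8-C3 and N1-C7 are the new bonds. C3-C7 and N8-N2 each drop to a single bond. The product is a five-membered ring.

The forecaster reasoned that the methoxy group would make the alkene electron rich and pile electron density on C7. It expected the filled pi orbital of the alkene to interact with the empty pi orbital of the azide, and that should ease the approach compared with a bare alkene. The forecaster thought the tert-butyl group on N8 would work against the forming N8-C3 bond. It also reasoned that an azide with only an alkyl group would bring no activation of its own. The forecaster concluded that the barrier would sit a little below that of an unactivated azide and alkene. For the reaction energy, the forecaster reasoned that two new sigma bonds gained for two pi bonds should release a lot of energy. It expected the partly saturated ring, the neighbouring quaternary centres and the lost methoxy conjugation to take some of that back. It also thought that electronic energies without thermal corrections would overstate the release.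

Time for energies: the level is ωB97M-V/def2-TZVP//B3LYP-D3(BJ)/def2-SVP in the gas phase, the energies are given in electronic energy and a barrier is counted from the separated molecules, unless something else is named. The calculation arrives at a 21.9 kcal/mol barrier in electronic energy above the separated molecules at ωB97M-V/def2-TZVP//B3LYP-D3(BJ)/def2-SVP in the gas phase. The blind forecast of 19.0 kcal/mol for the barrier in electronic energy above the separated molecules at ωB97M-V/def2-TZVP//B3LYP-D3(BJ)/def2-SVP in the gas phase proved 2.9 kcal/mol too low.

Next question: how far does the number move with the level?

On the geometries optimised at B3LYP-D3(BJ)/def2-SVP, the saddle point's and those of the minima on both sides, the barrier in electronic energy above the separated molecules in the gas phase comes to 15.1 kcal/mol at B3LYP-D3(BJ)/def2-SVP, 24.8 kcal/mol at M06-2X/def2-TZVP, 15.2 kcal/mol at PBE0-D3(BJ)/def2-SVP, 19.3 kcal/mol at PBE0-D3(BJ)/def2-TZVP and 21.9 kcal/mol at ωB97M-V/def2-TZVP. Now the shifts, one at a time. First, with B3LYP-D3(BJ)/def2-SVP as the reference, M06-2X/def2-TZVP//B3LYP-D3(BJ)/def2-SVP gives a barrier, counted from the separated molecules, that is 9.7 kcal/mol higher, in electronic energy in the gas phase. Second, with B3LYP-D3(BJ)/def2-SVP as the reference, PBE0-D3(BJ)/def2-TZVP//B3LYP-D3(BJ)/def2-SVP gives a barrier, counted from the separated molecules, that is 4.2 kcal/mol higher, in electronic energy in the gas phase. Third, with B3LYP-D3(BJ)/def2-SVP as the reference, PBE0-D3(BJ)/def2-SVP//B3LYP-D3(BJ)/def2-SVP moves the barrier, counted from the separated molecules, by no more than 0.1 kcal/mol, in electronic energy in the gas phase: the two values count as about the same.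

Continuum solvent comes next. For one model, the barrier, counted from the separated molecules, moves by 0.6 kcal/mol on the way from the gas phase into a conductor-like polarizable continuum model of toluene, at B3LYP-D3(BJ)/def2-SVP, in electronic energy: the two values count as about the same. With a second model, the barrier, counted from the separated molecules, moves by 0.6 kcal/mol on the way from the gas phase into the SMD (solvation model based on density) continuum model of toluene, at B3LYP-D3(BJ)/def2-SVP, in electronic energy: the two values count as about the same. With a different solvent, the barrier, counted from the separated molecules, moves by 0.3 kcal/mol on the way from the gas phase into the SMD (solvation model based on density) continuum model of acetonitrile, at B3LYP-D3(BJ)/def2-SVP, in electronic energy: the two values count as about the same.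

Now where the step leads. The path ends with a -21.5 kcal/mol reaction energy in electronic energy between the minima at the two ends of the path at ωB97M-V/def2-TZVP//B3LYP-D3(BJ)/def2-SVP in the gas phase. The same minima show a -16.0 kcal/mol reaction energy in electronic energy between the minima at the two ends of the path at B3LYP-D3(BJ)/def2-SVP in the gas phase. The two sides show a -25.7 kcal/mol reaction energy in electronic energy between the separate, relaxed molecules of the two sides at ωB97M-V/def2-TZVP//B3LYP-D3(BJ)/def2-SVP in the gas phase. The blind forecast of -30.0 kcal/mol for the reaction energy in electronic energy between the separate, relaxed molecules of the two sides at ωB97M-V/def2-TZVP//B3LYP-D3(BJ)/def2-SVP in the gas phase proved 4.3 kcal/mol too low.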